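We start with the drawing on the board: `O=[C:7]=[C:2](C(F)F)C(F)F.FC(F)(F)[C:3]#[CH:4]>>O=[C:7]1[C:2](C(F)F)(C(F)F)[C:3](C(F)(F)F)=[CH:4]1`. On the left, C2 carries two difluoromethyl groups and is double-bonded to C7, and C7 in turn carries the oxygen. In the alkyne, C3 carries a trifluoromethyl group and C4 carries a hydrogen. The step drawn here, read from left to right, is a [2+2] cycloaddition of a ketene with an alkyne to a cyclobutenone. Partner A is `O=[C:7]=[C:2](C(F)F)C(F)F`, which bears C2 and C7, and partner B is `[CH:4]#[C:3]C(F)(F)F`, which bears C3 and C4. Reading the two sides against each other, we see two bonds form, C2-C3 and C7-C4. C2-C7 drops to a single bond, and C4-C3 is drawn triple on the left and double on the right. That leaves us with questions. Do the two new bonds grow at one pace, and if they differ, which of them has come further at the saddle point? Which partner gives electrons? What does it cost to bring each partner into shape, and how high is the pass?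

Let us stand at the saddle point and look at the two new bonds. The optimised structure has lengths of 2.59 Å for C2-C3 and 1.65 Å for C7-C4 at the transition state. For comparison, the drawn product has C2-C3 measuring 1.53 Å at the product end of the path and C7-C4 measuring 1.49 Å. To say how far each has come, we need a measure. By bond order is meant the Wiberg bond order in the IAO basis, by charge the IAO charge, at B3LYP-D3(BJ)/def2-SVP. In these terms, the bond order of C7-C4 at the transition state, 0.67, is larger than that of C2-C3, 0.24. C2-C3 has made 25% of its change in bond order at the transition state, and C7-C4 has made 66% of its change in bond order. Along the path C2-C3 lags behind C7-C4. Where on the road from the reactants to the product does this structure lie? The two forming bonds have made 45% of their change in bond order on average at the transition state, and the transition state is central. The path runs in one stage.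

Which partner gives electrons on the way there? Partner B has given up 0.23 e of charge at the transition state, and partner A has taken up 0.23 e of charge at the transition state.

Now the energies. The setting, unless another is named: free energy (low modes after Grimme, 1 atm), ωB97M-V/def2-TZVP//B3LYP-D3(BJ)/def2-SVP, the gas phase, with a barrier measured from the separated molecules. How high is the pass? The calculation gives a 49.1 kcal/mol barrier at ωB97M-V/def2-TZVP//B3LYP-D3(BJ)/def2-SVP in the gas phase, in free energy (low modes after Grimme, 1 atm), above the separated molecules. What does it cost to bend each partner into shape? The electronic distortion energy of partner B at B3LYP-D3(BJ)/def2-SVP in the gas phase, 11.5 kcal/mol, is smaller than that of partner A, 33.7 kcal/mol. Set against that cost stands an electronic interaction energy of -19.0 kcal/mol between the two distorted partners at the transition state at B3LYP-D3(BJ)/def2-SVP in the gas phase. Where does the step end? The two sides are separated by a reaction energy of -28.3 kcal/mol at ωB97M-V/def2-TZVP//B3LYP-D3(BJ)/def2-SVP in the gas phase, in free energy (low modes after Grimme, 1 atm), between the separate, relaxed molecules of the two sides.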